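Which bonds change in `CC[O:4][C@H:8]1C[C@H:2]1C>>CC[O+:4]=[C-:8]C[CH2:2]C`, and how far does its barrier depend on the kind of calculation?

C2-H8 has to be made, C8-H8 and C8-C2 have to be broken, and O4-C8 rises to a double bond. A class means here the same pattern of bonds that form, break or change their order, between the same elements; its members are steps of two public data sets, computed anew.

Take the reactant, `CC[O:4][C@H:8]1C[C@H:2]1C`, atom by atom. It is a cyclopropane, a ring of three carbons: C8, C2 and one unlabelled methylene carbon bonded to both. C8 carries an ethoxy group through O4, and it also carries H8. C2 carries a methyl group and one hydrogen. O4 is bonded to C8 and to its ethyl group, and every atom of the reactant is drawn without a formal charge.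

Now look at where the changes fall. C8 and C2 are neighbours in the ring, and H8 changes its partner from C8 to C2. The bond between those same two carbons is the one that breaks, so the ring opens in the same step. At the saddle point, C2, C8 and H8 form a ring of three atoms, and O4-C8 lies outside that ring.

The product, `C[CH2:2]C[C-:8]=[O+:4]CC`, is an open chain. C2 has gained H8 and now stands as a methylene group. C8 bears a propyl chain, made up of the old ring methylene, C2 and the methyl group, and it is joined to O4 by a double bond. O4 keeps its ethyl group and carries a formal positive charge, and C8 carries a formal negative charge.

Both barriers are electronic energies in the gas phase, counted from the minimum at the reactant end of the path, on geometries from B3LYP-D3(BJ)/def2-SVP. This step's barrier is 56.0 kcal/mol at B3LYP/def2-SVP and 56.2 kcal/mol at B3LYP-D3(BJ)/def2-SVP: it moves by +0.2 kcal/mol. Of its class 223 steps are computed alike: for them that move has a median of -0.3 kcal/mol, and eight of ten lie between -0.6 kcal/mol and +0.2 kcal/mol: this step lies at the upper edge of that span. Between B3LYP/def2-SVP and B3LYP-D3(BJ)/def2-SVP the class's median move is small, -0.3 kcal/mol: on a next step of this class computed alike it is the allowance that counts: 0.5 kcal/mol around the barrier at B3LYP/def2-SVP with the median added, as in eight of ten or more of these steps. This step's own sum, 55.7 kcal/mol, misses its barrier at B3LYP-D3(BJ)/def2-SVP by 0.5 kcal/mol: within the allowance; taken as it is, the barrier at B3LYP/def2-SVP misses that at B3LYP-D3(BJ)/def2-SVP by 0.2 kcal/mol; this step is itself among the 223 steps counted.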